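Start with the groups you can read off this drawing, `[CH:6]#[N+:3][NH-:4].C/[CH:7]=[CH:5]/C=O>>C[C@H:7]1[NH:4][N:3]=[CH:6][C@@H:5]1C=O`: a methyl group sits on C7, an aldehyde group on C5, and C6 and N4 each carry one hydrogen. As drawn, from left to right, this step is a 1,3-dipolar cycloaddition of a nitrile imine to an alkene. What are the molecules on the left? One of them, `[CH:6]#[N+:3][NH-:4]`, is a chain of three heavy atoms: C6 is triple-bonded to N3, which bears the positive charge, and N3 is singly bonded to N4, which bears the negative charge. The other, `C/[CH:7]=[CH:5]/C=O`, has its methyl and aldehyde groups trans across the double bond C5-C7. And on the right? You find one neutral molecule, `C[C@H:7]1[NH:4][N:3]=[CH:6][C@@H:5]1C=O`, with a ring of five atoms: C7, N4, N3, C6 and C5. Which bonds are new? C6-C5 forms, and N4-C7 forms. Which are gone? C5-C7 drops to a single bond, and C6-N3 is a double bond on the right, where the left side has a triple bond.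

The two levels differ in how the energy is computed, not in the structures: the geometries are those of B3LYP-D3(BJ)/def2-SVP; by reaction energy is meant the difference between the separate, relaxed molecules of the two sides; the comparison is of electronic energies in the gas phase. This step's reaction energy is -60.1 kcal/mol at M06-2X/def2-TZVP and -63.4 kcal/mol at ωB97M-V/def2-TZVP; that is a shift of -3.3 kcal/mol. In this class, with 323 steps counted, the median shift is -3.4 kcal/mol and eight of ten fall between -4.1 kcal/mol and -2.9 kcal/mol; this step is among those counted and lies inside that span. For a further step in this class, take 3.4 kcal/mol off its reaction energy at M06-2X/def2-TZVP to estimate the one at ωB97M-V/def2-TZVP, give or take 0.7 kcal/mol, as far as that span reaches from the median; that margin is on the change of level alone. This step by the rule: -60.1 kcal/mol less 3.4 kcal/mol comes to -63.5 kcal/mol; the calculation at ωB97M-V/def2-TZVP has -63.4 kcal/mol; the two values lie 0.1 kcal/mol apart, inside the margin.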